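Notes to self, one sulfine step. The forecaster could see the structures, the list of bonds that change, the level and the medium. It could not see a single number from the calculation, so no energy, no length and no bond order. The reaction as drawn: `C/[C:4](C1OCCO1)=[S+:6]\[O-:2].FC(F)[C:3]#[CH:8]>>C[C@@:4]1(C2OCCO2)[S:6][O:2][C:3](C(F)F)=[CH:8]1`.

As drawn, from left to right, this step is a 1,3-dipolar cycloaddition of a sulfine (a thiocarbonyl oxide) to an alkyne.

Partner A is `C/[C:4](=[S+:6]\[O-:2])C1OCCO1`, which bears O2, C4 and S6, and partner B is `[CH:8]#[C:3]C(F)F`, which bears C3 and C8.

Reading the drawing before anything else. In partner A, C4 carries a methyl group and a dioxolane ring and is doubly bonded to S6. S6 carries the formal plus charge and O2, at the end of the chain, the formal minus. Partner B is a terminal alkyne: C8 bears the hydrogen and C3 bears the difluoromethyl group. Two bonds form, C4-C8 and O2-C3, and a five-membered ring closes through C4, S6, O2, C3 and C8. C4-S6 drops to a single bond. C8-C3 is triple on the left and double on the right. C4 ends up as a ring carbon with four different neighbours, and the formal charges are gone from the product.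

Now the forecaster's line of thought. The forecaster pictured the sulfine as a bent dipole with its termini at C4 and O2. It reasoned that the methyl and the dioxolane ring would push density onto C4, but it was mistaken about the dioxolane, which is joined through its acetal carbon and withdraws density inductively. The forecaster reasoned that the difluoromethyl group would polarise the alkyne and make C8 the more electrophilic end. The best frontier overlap should therefore pair C4 with C8. That bond was expected to be noticeably shorter at the transition state than O2-C3, which should lag as the less charge-matched pair.

For the height of the barrier, the forecaster reasoned that a reactive dipole and an electron-poor terminal alkyne should help. It expected some added cost from the two substituents on C4. The alkyne should also have to bend at both ends. The forecaster judged that these effects would partly offset each other. For the place of the saddle point on the path, the forecaster reasoned that both bonds would be only partly formed and that the product would be only moderately exothermic. It concluded that the transition state should sit near the middle of the path.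

Now the calculation, starting with the overall course of the step. The path runs in one stage.

The carbon-carbon contact comes next, and the optimised saddle point has C4-C8 measuring 2.19 Å at the transition state. The forecast of 2.20 Å for C4-C8 is 0.01 Å longer than the calculated value and counts as a hit.

On the other side of the ring, the same structure has O2-C3 measuring 2.14 Å. The forecast of 2.40 Å for O2-C3 is 0.26 Å longer than the calculated value.

For comparison, the closed ring has C4-C8 measuring 1.51 Å at the product end of the path, along with O2-C3 measuring 1.35 Å.

On to energies. Unless something else is named, an energy here is an electronic energy at ωB97M-V/def2-TZVP on geometries from B3LYP-D3(BJ)/def2-SVP in the gas phase, and a barrier is counted from the complex of the two partners.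

What does it cost to bend the two molecules into shape? In the calculation, the electronic distortion energy of partner A at B3LYP-D3(BJ)/def2-SVP in the gas phase, 16.4 kcal/mol, is larger than that of partner B, 8.7 kcal/mol. Interaction comes into the balance as well: the 16.4 kcal/mol of electronic energy to distort partner A, the 8.7 kcal/mol of electronic energy to distort partner B and the electronic interaction energy of -15.1 kcal/mol between them add up to the barrier of 10.0 kcal/mol in electronic energy above the separated molecules at B3LYP-D3(BJ)/def2-SVP in the gas phase.

Now the number the forecast was aimed at. The step faces a 27.0 kcal/mol barrier in electronic energy above the complex of the two partners at ωB97M-V/def2-TZVP//B3LYP-D3(BJ)/def2-SVP in the gas phase. The blind forecast of 18.0 kcal/mol for the barrier in electronic energy above the complex of the two partners at ωB97M-V/def2-TZVP//B3LYP-D3(BJ)/def2-SVP in the gas phase lies 9.0 kcal/mol under the calculated value.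

For the step as a whole, the calculation has a reaction energy in electronic energy between the minima at the two ends of the path at ωB97M-V/def2-TZVP//B3LYP-D3(BJ)/def2-SVP in the gas phase that comes to -49.2 kcal/mol. At this level, the step is more exothermic than the forecaster expected.

Last question: where on the path does the saddle point stand? By bond order is meant the Wiberg bond order in the IAO basis, by charge the IAO charge, at B3LYP-D3(BJ)/def2-SVP.

The two new bonds show a bond order of 0.35 for C4-C8 at the transition state and a bond order of 0.29 for O2-C3. The bonds of the old framework show a bond order of 1.29 for C4-S6, a bond order of 2.48 for C8-C3 and a bond order of 1.15 for S6-O2.

How is the charge shared between the molecules there? The saddle point has a net charge of 0.01 e on partner A at the transition state and a net charge of -0.01 e on partner B at the transition state.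

And how far have the new bonds come? C4-C8 has covered 35% of the way to its product bond order at the transition state, and O2-C3 has covered 27% of the way to its product bond order. On average the two forming bonds stand at 31% of their change in bond order. The blind forecast that the transition state would be central does not hold: the transition state is early.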